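What did the forecaster have to go on? Only the drawn structures, the list of bonds that change, and the method that was to be used. No energy, no length and no bond order of the calculation was available to it.

What do the structures show? The reactants are `[O:9]=[CH2:5]` and `[H]/N=[CH:6]/[C:7](C)(O)[OH:3]`, and the products are `C[C:7](O)=[O:3]` and `[H]/N=[CH:6]/[CH2:5][OH:9]`. Between reactant and product pictures, C5-C6 forms and O9-H3 forms, while C6-C7 breaks and H3-O3 breaks. C7-O3 rises to a double bond, and C5-O9 drops to a single bond. The reacting atoms C5, C6, C7, O3, H3 and O9 form a ring of six atoms at the transition state.

How high did the forecaster think the barrier would be? The forecaster reasoned that breaking a carbon-carbon single bond in a neutral molecule with no catalyst should cost a good deal. It thought that C6 would have to keep partial bonds to two carbons at once, and it expected this to be demanding. The forecaster argued that contact between the two partners should stabilise the assembled transition state somewhat, and its barrier estimate was expected to reflect both effects.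

What lengths did it picture? The forecaster reasoned that the heavy atoms should reorganise most, so that C6-C7 would be clearly stretched. It thought that the proton would be only partly handed over and would sit nearer to O3 than to O9.

And the look of the transition state? The forecaster concluded that a stretched carbon-carbon bond and a roughly shared proton should leave neither side dominant, so it expected a central transition state.

The RGD1 data set gives the saddle point and the energies: electronic energies at B3LYP-D3/TZVP in the gas phase, each side as the set optimised it, each molecule on its own. Ours, on the set's geometries, are the bond orders (Wiberg, IAO basis) and the IAO charges, at B3LYP-D3(BJ)/def2-SVP. The set assigned the saddle point to this reaction with a trained classifier, and it reports no path followed from it at a DFT level.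

Where do the carbon atoms stand at the saddle point? The optimised structure has C6-C7 at 2.09 Å at the transition state. On this breaking bond, the forecast of 2.00 Å for C6-C7 came out 0.09 Å too short, which counts as a hit. The new carbon-carbon contact appears as C5-C6 at 1.98 Å.

Where is the proton? The geometry shows H3-O3 at 1.01 Å. For the oxygen-hydrogen distance, the forecast of 1.15 Å for H3-O3 came out 0.14 Å too long, which counts as a hit. On the other side of H3 stands O9-H3 at 1.61 Å.

What do the bond orders say about the two pairs? Among the forming bonds, the bond order of O9-H3 at the transition state, 0.16, is smaller than that of C5-C6, 0.48. Among the breaking bonds, the bond order of C6-C7 at the transition state, 0.37, is smaller than that of H3-O3, 0.69. The two carbon-oxygen bonds of the ring show a C7-O3 bond order of 1.18 at the transition state and a C5-O9 bond order of 1.43.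

How high is the saddle point? The energies come out as a barrier of 41.9 kcal/mol above the separate reactants. Here the blind forecast of 33.0 kcal/mol for the barrier came out 8.9 kcal/mol too low. For the whole step the data set has a reaction energy that comes to -16.0 kcal/mol. The way back meets a reverse barrier of 57.9 kcal/mol above the separate products.

How far has each bond come? For the carbon skeleton, C6-C7 has made 60% of its change in bond order at the transition state, and C5-C6 has made 48% of its change in bond order. For the proton, H3-O3 has made 20% of its change in bond order, and O9-H3 has made 18% of its change in bond order. Comparing skeleton and proton, at the transition state, H3-O3 is less advanced than C6-C7, and at the transition state, O9-H3 is less advanced than C5-C6. Over all four, on average the four forming and breaking bonds stand at 36% of their change in bond order at the transition state. As to the look of the transition state, the blind forecast that the transition state would be central does not hold: the saddle point is early. A second calculation, at the more reliable ωB97M-V/def2-TZVP//B3LYP-D3(BJ)/def2-SVP and with each molecule at its lowest located minimum, gives this step a forward barrier of 48.1 kcal/mol and a reaction energy of -23.1 kcal/mol.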